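The forecaster could see the drawn structures, the bonds that change, the level of theory and the medium; it could see no number from the calculation. The reaction is `C[CH:8]([CH3:2])[CH2:9]C(N)(O)[C:5](O)=[O:4]>>NC1(O)[C:5](O)([OH:4])[CH2:9]1.C[CH:8]=[CH2:2]`. The reactant `C[CH:8]([CH3:2])[CH2:9]C(N)(O)[C:5](=[O:4])O` bears an isobutyl chain on a carbon that also bears an amino group, a hydroxyl group and a carboxylic acid group. The products are the cyclopropane `NC1(O)[CH2:9][C:5]1(O)[OH:4]` and propene, `[CH2:2]=[CH:8]C`. Between the drawn structures, C9-C5 forms and closes the three-membered ring. O4-H2 forms, C8-C9 breaks and C2-H2 breaks. C8-C2 rises to a double bond, and C5-O4 drops to a single bond. The six reacting atoms form a ring at the transition state.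

The forecaster pictured a hydrogen transfer of the retro-ene type in which C9 would be captured by the carbonyl carbon C5. The forecaster reasoned that C5 must accept a new carbon-carbon bond while its pi bond takes up the hydrogen. The forecaster argued that the closure should press C9, C5 and the aminol carbon into a tight triangle at the saddle point. The forecaster judged that the loss of the carbonyl pi bond and the cost of the small ring would be repaid only by the new alkene and the new sigma bond. A saddle point with a partly made ring and an advanced hydrogen transfer was therefore expected to be late, with C9-C5 expected to be fairly short and H2 expected to sit close to O4. The forecaster thought that four bonds changing at once in a saturated skeleton should make the barrier very high.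

Geometry comes before energy. The calculation gives, for the four forming and breaking bonds, lengths of 1.82 Å for C9-C5 and 1.32 Å for O4-H2 and 2.51 Å for C8-C9 and 1.29 Å for C2-H2 at the transition state. For the electronic description, charges are IAO charges and bond orders are Wiberg bond orders in the IAO basis, at B3LYP-D3(BJ)/def2-SVP on the data set's geometries. On the two forming bonds: the bond order of O4-H2 at the transition state, 0.36, is smaller than that of C9-C5, 0.56. On the two breaking bonds: the bond order of C2-H2 at the transition state, 0.51, is larger than that of C8-C9, 0.28. The two bonds that change in order only show a C8-C2 bond order of 1.38 at the transition state and a C5-O4 bond order of 1.28. Expressed as shares of each bond's change, C9-C5 has made 61% of its change in bond order, and O4-H2 has made 42% of its change in bond order. For the breaking pair, C8-C9 has made 72% of its change in bond order, and C2-H2 has made 47% of its change in bond order. On the two bonds to H2: at the transition state, C2-H2 and O4-H2 are about equally far along. Over the whole set, on average the four forming and breaking bonds stand at 55% of their change in bond order at the transition state. The migrating hydrogen carries a charge of 0.25 e on H2, between a charge of -0.43 e on C2 and a charge of -0.51 e on O4.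

For the energies a convention is needed: energies are given in electronic energy at B3LYP-D3/TZVP in the gas phase, unless something else is named, and a barrier is counted from the reactant as the data set optimised it on its own. The energies are the RGD1 data set's own, at B3LYP-D3/TZVP; the set assigned the saddle point to this reaction with a trained classifier and reports no path followed from it at a DFT level; bond orders and charges are ours, at B3LYP-D3(BJ)/def2-SVP on the data set's geometries. The calculation gives a 95.0 kcal/mol barrier in electronic energy at B3LYP-D3/TZVP in the gas phase (above the reactant as the data set optimised it on its own). For the two sides it gives a 60.4 kcal/mol reaction energy in electronic energy at B3LYP-D3/TZVP in the gas phase (between the molecules of the two sides, each as the data set optimised it on its own). For the back reaction it gives a reverse barrier in electronic energy at B3LYP-D3/TZVP in the gas phase (above the separate products, each as the data set optimised it on its own) that comes to 34.5 kcal/mol.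

The verdicts can now be taken item by item. On the barrier: the blind forecast of 82.0 kcal/mol for the barrier in electronic energy at B3LYP-D3/TZVP in the gas phase (above the reactant as the data set optimised it on its own) was 13.0 kcal/mol too low. On the position of the saddle point: the blind forecast that the transition state would be late does not hold: the transition state is central. On the ring-closing bond: the blind forecast of 2.05 Å for C9-C5 at the transition state was 0.23 Å too long. On the bond from oxygen to the migrating hydrogen: the forecast of 1.25 Å for O4-H2 was 0.07 Å too short, which counts as a hit.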